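Question: which bonds change when ethanimine meets carbamic acid, and how high is the barrier of that step?

A methyl group and a hydrogen sit on the imine carbon and a hydrogen on the imine nitrogen, while the carbonyl carbon of the acid bears an amino group and a hydroxyl group: `[H]/[N:4]=[CH:8]/C.N[C:6](O)=[O:2]>>C[CH:8]1[O:2][C:6](N)(O)[NH:4]1`. This step is classed by the bonds that change in it: a carbon-nitrogen bond forms, a carbon-oxygen bond forms, a carbon-nitrogen double bond becomes a single bond and a carbon-oxygen double bond becomes a single bond; the other members are steps that start from two molecules, taken from a public data set and computed anew, that share this pattern. Membership goes by the changing bonds and by which of them share an atom, not by what else the molecules bear; the largest member has 9 non-hydrogen atoms.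

The imine `[H]/[N:4]=[CH:8]/C` has its double bond between N4 and C8, and carbamic acid, `N[C:6](O)=[O:2]`, has its double bond between C6 and O2. N4-C6 forms between the imine nitrogen and the carbonyl carbon, and C8-O2 forms between the carbonyl oxygen and the imine carbon. C6-O2 drops to a single bond, and C8-N4 drops to a single bond. At the saddle point the reacting atoms N4, C6, O2 and C8 form a ring of four atoms. What is new in the product `C[CH:8]1[NH:4][C:6](N)(O)[O:2]1` is a ring closed through N4 and O2: C6 now bears N4, O2, the amino group and the hydroxyl group; C8 bears N4, O2, the methyl group and a hydrogen; N4 bears C6, C8 and its hydrogen; O2 stands between C6 and C8.

The two barriers told here count from the separated molecules; in this class two molecules meet at the saddle point; all at B3LYP-D3(BJ)/def2-SVP in the gas phase, the geometries and harmonic frequencies too. Zero-point energy is what a molecule's vibrations keep at absolute zero; a barrier takes in its change from starting point to saddle point. With zero-point energy the barrier of this step reads 50.5 kcal/mol, in electronic energy 49.2 kcal/mol: they differ by the correction, +1.3 kcal/mol. Counted over 46 of the class's steps, the correction has a median of +1.6 kcal/mol; the middle four fifths reach from +0.9 kcal/mol to +2.3 kcal/mol; the step told here lies inside that range. For a further step of the class: its electronic barrier plus 1.6 kcal/mol, margin 0.7 kcal/mol: enough in at least four of five counted steps. Checked on this step itself: 50.8 kcal/mol from the rule, 50.5 kcal/mol from the calculation, a distance of 0.3 kcal/mol, inside the margin.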